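The forecaster thought at once of a dipole adding across an alkene to close a five-membered ring. The drawn structures show what has to happen. In `[CH2:2]=[N+:9]=[N-:5].O=[N+]([O-])/[CH:7]=[CH:3]/C1CC1>>O=[N+]([O-])[C@@H:7]1[N:5]=[N:9][CH2:2][C@H:3]1C1CC1` the bonds C2-C3 and N5-C7 form, and the reacting atoms C2, N9, N5, C7 and C3 make up the new ring. C3 bears the cyclopropyl group and C7 bears the nitro group. To name the two molecules, partner A is `[CH2:2]=[N+:9]=[N-:5]`, which bears C2, N5 and N9, and partner B is `O=[N+]([O-])/[CH:7]=[CH:3]/C1CC1`, which bears C3 and C7.

The forecaster reasoned that the carbon end of the dipole would be its nucleophilic end, and that the alkene carbon remote from the nitro group would be the electrophilic one. It reasoned that the nitro group should polarise the alkene, so the carbon-carbon contact was expected to be the tighter of the two at the saddle point. The nitrogen end was expected to stand at a greater distance from its carbon. In the forecaster's view the cyclopropyl group would change nothing essential in this.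

On the barrier, the forecaster argued that a reactive dipole and an activated alkene should need a low activation enthalpy. It reasoned also that the loss of translational and rotational freedom would not enter an enthalpy. The forecaster judged that the reaction should release much heat, since two pi bonds would be traded for two sigma bonds. The saddle point was therefore expected to come early, with long forming bonds.

The geometry comes before the energies. The optimised saddle point has the reacting atoms in a ring of five atoms and vibrates with a single imaginary frequency of 416i cm-1. For the carbon-carbon contact the calculation finds a C2-C3 distance of 2.10 Å at the transition state, against a C2-C3 distance of 1.54 Å at the product end of the path. The blind forecast of 2.15 Å for C2-C3 at the transition state came out 0.05 Å too long, which counts as a hit. The second contact shows an N5-C7 distance of 2.46 Å, and the finished ring has an N5-C7 distance of 1.50 Å at the product end of the path. On this nitrogen-carbon separation, the blind forecast of 2.55 Å for N5-C7 at the transition state came out 0.09 Å too long, which counts as a hit.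

How far have the bonds come at that point? By way of definition, the bond orders are of Wiberg's kind, in the IAO basis and the charges are IAO charges, at B3LYP-D3(BJ)/def2-SVP. In these terms C2-C3 has made 43% of its change in bond order at the transition state, while N5-C7 has made 22% of its change in bond order. Over both contacts, the two forming bonds have made 32% of their change in bond order on average. As to where the saddle point lies on the path, the blind forecast that the transition state would be early holds: this is an early transition state.

The energies remain, and their convention is this: the level is ωB97M-V/def2-TZVP//B3LYP-D3(BJ)/def2-SVP in the gas phase and the energies are given in enthalpy, unless something else is named; a barrier is counted from the separated molecules. Ring closure comes with a reaction energy in enthalpy between the separate, relaxed molecules of the two sides at ωB97M-V/def2-TZVP//B3LYP-D3(BJ)/def2-SVP in the gas phase that comes to -30.8 kcal/mol. At the geometry's own level the climb is a barrier of 8.0 kcal/mol in electronic energy above the separated molecules at B3LYP-D3(BJ)/def2-SVP in the gas phase. The refined energies yield a barrier of 11.9 kcal/mol in enthalpy above the separated molecules at ωB97M-V/def2-TZVP//B3LYP-D3(BJ)/def2-SVP in the gas phase. Here the blind forecast of 7.0 kcal/mol for the barrier in enthalpy above the separated molecules at ωB97M-V/def2-TZVP//B3LYP-D3(BJ)/def2-SVP in the gas phase came out 4.9 kcal/mol too low.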